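`[BH3-:4][NH3+:8].c1cncc([C:1](C2CC2)=[O:9])c1`

H8-O9, H4-C1, H8-N8 and B4-H4 are the bonds to track in `[BH3-:4][NH3+:8].c1cncc([C:1](C2CC2)=[O:9])c1>>[BH2:4][NH2:8].c1cncc([C@H:1](C2CC2)[OH:9])c1`. As drawn, from left to right, this step is a transfer of two hydrogens from an amine borane to a carbonyl group. Start with the amine borane, `[BH3-:4][NH3+:8]`: B4 is bonded to N8, B4 carries H4 and two further hydrogens and has a formal negative charge, and N8 carries H8 and two further hydrogens and has a formal positive charge. The carbonyl partner, `[O:9]=[C:1](c1cccnc1)C1CC1`, is a ketone. Its carbonyl carbon C1 is double-bonded to O9 and carries a cyclopropyl ring and a pyridine ring, attached at a carbon meta to the ring nitrogen. Two bonds break: B4-H4 and H8-N8. Two bonds form: H4-C1 and H8-O9. C1-O9 drops to a single bond. Products to note: `[BH2:4][NH2:8]`, where B4 and N8 each bear two hydrogens and neither has a formal charge, and the alcohol `[OH:9][C@H:1](c1cccnc1)C1CC1`, where C1 is a stereocentre bearing the former H4 and O9 bears the former H8. Geometries from B3LYP-D3(BJ)/def2-SVP; on them electronic energies in the gas phase, barriers from the separated molecules. This step's barrier reads 3.4 kcal/mol at B3LYP-D3(BJ)/def2-SVP and 8.8 kcal/mol at ωB97M-V/def2-TZVP, a move by +5.4 kcal/mol. That move has a median of +5.4 kcal/mol in its class (53 steps computed alike) and runs from +5.1 kcal/mol to +6.2 kcal/mol in eight of ten: this step lies inside that span. To estimate the barrier at ωB97M-V/def2-TZVP of a next step computed alike, take its barrier at B3LYP-D3(BJ)/def2-SVP, add the median of the class and keep 0.8 kcal/mol as allowance; eight of ten or more of the counted steps lay inside. Left as it stands, this step's 3.4 kcal/mol at B3LYP-D3(BJ)/def2-SVP lies 5.4 kcal/mol from its barrier at ωB97M-V/def2-TZVP; adding the median gives 8.8 kcal/mol and leaves 0.0 kcal/mol: within the allowance. The 53 steps counted include this step.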